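The task is to follow the reaction `C[N:9]([Cl:1])[B-:6]1([c:2]2cccc(F)c2)OCCO1>>C[N:9]([B:6]1OCCO1)[c:2]1cccc(F)c1.[Cl-:1]` along its path from the reactant end to the product end, and to say where the transition state lies, how high the barrier is and what the three changing bonds look like on the way.

The structures come first. In the reactant `C[N:9]([Cl:1])[B-:6]1([c:2]2cccc(F)c2)OCCO1`, B6 carries the formal negative charge and has four neighbours: the aryl carbon C2, the nitrogen N9 and two oxygen atoms. The two oxygen atoms are joined by a two-carbon bridge, which closes a five-membered ring with boron. The aryl ring is attached to boron through C2 and bears a fluorine atom meta to C2. N9 has three neighbours: B6, a methyl group and Cl1. C2 and N9 are thus both attached to the same boron atom, and Cl1 is attached to N9.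

On the other side of the arrow stand `C[N:9]([B:6]1OCCO1)[c:2]1cccc(F)c1` and `[Cl-:1]`. In the first of these, N9 is bonded to C2, to the methyl group and to B6, and B6 is neutral with three neighbours. The second is the free chloride ion. Comparing the two sides gives the list of changes: C2-N9 forms, C2-B6 breaks and N9-Cl1 breaks. The five-membered ring, the methyl group and the fluorine atom are the same on both sides.

As drawn, from left to right, this step is a shift of carbon from boron to nitrogen with loss of chloride.

The structures give neither the place of the transition state nor its height, and for those the calculation is needed. The level is B3LYP-D3(BJ)/ma-def2-SVP (with p functions on hydrogen) in a conductor-like polarizable continuum model of tetrahydrofuran, the energies are given in electronic energy and a barrier is counted from the minimum at the reactant end of the path, unless something else is named; the geometries were optimised in that medium too. Bond orders are Wiberg bond orders in the IAO basis.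

Look at C2, N9, B6 and Cl1: at 2% of the stretch of the path in which the bonds change, the electronic energy at B3LYP-D3(BJ)/ma-def2-SVP (with p functions on hydrogen) in a conductor-like polarizable continuum model of tetrahydrofuran is 4.5 kcal/mol above the minimum at the reactant end of the path, with C2-N9 at 2.47 Å (bond order 0.05), C2-B6 at 1.66 Å (0.82), N9-Cl1 at 2.00 Å (0.81).

Where does the transition state lie? The transition state lies at 29% of the stretch of the path in which the bonds change. Which distances and bond orders do C2-N9, C2-B6 and N9-Cl1 have at that place? At 29% of the stretch of the path in which the bonds change, the electronic energy at B3LYP-D3(BJ)/ma-def2-SVP (with p functions on hydrogen) in a conductor-like polarizable continuum model of tetrahydrofuran is 11.8 kcal/mol above the minimum at the reactant end of the path, with C2-N9 at 2.17 Å (bond order 0.27), C2-B6 at 1.74 Å (0.61), N9-Cl1 at 2.41 Å (0.37).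

How high is the barrier? The path's own value is a barrier that comes to 11.8 kcal/mol above the minimum at the reactant end of the path, in electronic energy at B3LYP-D3(BJ)/ma-def2-SVP (with p functions on hydrogen) in a conductor-like polarizable continuum model of tetrahydrofuran. Beside it stands a barrier that comes to 22.0 kcal/mol above the minimum at the reactant end of the path, in electronic energy at ωB97M-V/def2-TZVP//B3LYP-D3(BJ)/ma-def2-SVP (with p functions on hydrogen) in a conductor-like polarizable continuum model of tetrahydrofuran.

Is the transition state early or late? Early or late is judged here by the bond orders: on average the three forming and breaking bonds have come 37% of their way at the transition state (early under 40%, late over 60%), which makes it early; the place on the way, in per cent of the stretch, is a second measure. Along the path the bonds change in one stage.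

Turn again to C2, N9, B6 and Cl1: at 98% of the stretch of the path in which the bonds change, the electronic energy at B3LYP-D3(BJ)/ma-def2-SVP (with p functions on hydrogen) in a conductor-like polarizable continuum model of tetrahydrofuran is 52.0 kcal/mol below the minimum at the reactant end of the path, with C2-N9 at 1.42 Å (bond order 1.02), C2-B6 at 2.24 Å (0.05), N9-Cl1 at 3.15 Å (0.01). The path goes on beyond the point at 98% of that stretch: the energy there is still 22.4 kcal/mol above the minimum at the product end of the path. The calculation gives a reaction energy that comes to -74.4 kcal/mol between the minima at the two ends of the path, in electronic energy at B3LYP-D3(BJ)/ma-def2-SVP (with p functions on hydrogen) in a conductor-like polarizable continuum model of tetrahydrofuran. On the same geometries the more reliable ωB97M-V/def2-TZVP gives this step a reaction energy of -65.2 kcal/mol.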